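I start with the ring in which the bonds change. At the saddle point the reacting atoms form a ring of four atoms. I have `C[C:8]12[N:6]=[CH:4][C:1]1(O)[CH:7]=[N:2]2` in front of me. C1 and C8 are joined to each other. C8 carries the methyl group and is bonded to N6 and N2. C1 carries the hydroxyl group and is bonded to C4 and C7. C4 is doubly bonded to N6, and C7 is doubly bonded to N2. So two four-membered rings share one bond.

Now the product, `C[c:8]1[n:6][cH:4][c:1](O)[cH:7][n:2]1`. One ring of six atoms is left. The shared bond is gone. I commit to that: C1-C8 breaks. No new bond between atoms has to form. The remaining six ring bonds are redrawn as one delocalised ring, and I leave them at that.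

Next I need energies, and a convention for them. Here energies are given in electronic energy at B3LYP-D3(BJ)/def2-SVP in the gas phase, unless something else is named, and a barrier is counted from the minimum at the reactant end of the path. The geometries of the saddle point and of the minima on both sides come from that same level.

How high is the climb to the point where C1-C8 opens? The calculation gives a 10.9 kcal/mol barrier in electronic energy above the minimum at the reactant end of the path at B3LYP-D3(BJ)/def2-SVP in the gas phase. What lies at the other end of the path? The calculation gives a reaction energy of -81.2 kcal/mol in electronic energy between the minima at the two ends of the path at B3LYP-D3(BJ)/def2-SVP in the gas phase.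

How much do these numbers move when the level changes? I take one functional, then the other.

For the climb the calculation now gives a 12.6 kcal/mol barrier in electronic energy above the minimum at the reactant end of the path at M06-2X/def2-TZVP//B3LYP-D3(BJ)/def2-SVP in the gas phase. Against the geometry's own level, going from B3LYP-D3(BJ)/def2-SVP to M06-2X/def2-TZVP//B3LYP-D3(BJ)/def2-SVP, in electronic energy in the gas phase, raises the barrier, counted from the minimum at the reactant end of the path, by 1.7 kcal/mol. For the whole step it gives a reaction energy of -74.7 kcal/mol in electronic energy between the minima at the two ends of the path at M06-2X/def2-TZVP//B3LYP-D3(BJ)/def2-SVP in the gas phase.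

Then the remaining functional. For the whole step the calculation gives a reaction energy of -70.8 kcal/mol in electronic energy between the minima at the two ends of the path at ωB97M-V/def2-TZVP//B3LYP-D3(BJ)/def2-SVP in the gas phase. For the climb it gives a 13.9 kcal/mol barrier in electronic energy above the minimum at the reactant end of the path at ωB97M-V/def2-TZVP//B3LYP-D3(BJ)/def2-SVP in the gas phase. Against the geometry's own level, going from B3LYP-D3(BJ)/def2-SVP to ωB97M-V/def2-TZVP//B3LYP-D3(BJ)/def2-SVP, in electronic energy in the gas phase, raises the barrier, counted from the minimum at the reactant end of the path, by 3.0 kcal/mol.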